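`[H]/N=[c:1]1\[c:4](O)[cH:3][nH][n:6]1C`

What has to change in the bonding before any energy is worth asking about? One bond forms, N6-C3. No bond is drawn as broken. The whole step is `[H]/N=[c:1]1\[c:4](O)[cH:3][nH][n:6]1C>>[H]/N=[C:1]1\[C-:4](O)[C@@H:3]2N[N@@+:6]21C`.

The reactant `[H]/N=[c:1]1\[c:4](O)[cH:3][nH][n:6]1C` is a ring of five atoms. N6 carries a methyl group and is joined to C1, the carbon that holds the exocyclic imine. C4 carries the hydroxyl group and lies between C1 and C3. In the product `[H]/N=[C:1]1\[C-:4](O)[C@@H:3]2N[N@@+:6]21C` the new N6-C3 bond spans that ring, N6 is drawn with a positive formal charge and C4 with a negative one. At the saddle point the forming N6-C3 bond closes a ring of three atoms through the ring NH, while the reacting atoms C1, C4, C3 and N6 form a ring of four.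

The saddle point and the minima on both sides were optimised at B3LYP-D3(BJ)/def2-SVP; every other level enters as a single point on those geometries. A sceptic then needs a convention to read energies by: what follows is electronic energy at B3LYP-D3(BJ)/def2-SVP in the gas phase wherever nothing else is named, with each barrier counted from the minimum at the reactant end of the path.

Three things are open. What does the dispersion term do to the barrier? How far does the barrier move at each of the other levels? And how high is it at each of them?

On the dispersion question, the calculation finds that at B3LYP-D3(BJ)/def2-SVP, in electronic energy, the D3(BJ) dispersion term moves the barrier, counted from the minimum at the reactant end of the path, by 0.5 kcal/mol, which counts as about the same.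

Two further levels remain to be asked about. For the one, in electronic energy in the gas phase, the change from B3LYP-D3(BJ)/def2-SVP to M06-2X/def2-TZVP//B3LYP-D3(BJ)/def2-SVP lowers the barrier, counted from the minimum at the reactant end of the path, by 2.6 kcal/mol. For the other, in electronic energy in the gas phase, the change from B3LYP-D3(BJ)/def2-SVP to ωB97M-V/def2-TZVP//B3LYP-D3(BJ)/def2-SVP lowers the barrier, counted from the minimum at the reactant end of the path, by 3.2 kcal/mol.

With the shifts told, how high does the saddle point stand? Computed throughout, on the geometries optimised at B3LYP-D3(BJ)/def2-SVP, the saddle point's and those of the minima on both sides, the barrier in electronic energy above the minimum at the reactant end of the path in the gas phase comes to 100.8 kcal/mol at B3LYP-D3(BJ)/def2-SVP, 100.3 kcal/mol at B3LYP/def2-SVP, 98.2 kcal/mol at M06-2X/def2-TZVP and 97.6 kcal/mol at ωB97M-V/def2-TZVP.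

What remains to ask is where the product minimum lies. At the geometry's own level the path has a reaction energy in electronic energy between the minima at the two ends of the path at B3LYP-D3(BJ)/def2-SVP in the gas phase that comes to 93.1 kcal/mol. Leaving out the dispersion term gives a reaction energy in electronic energy between the minima at the two ends of the path at B3LYP/def2-SVP//B3LYP-D3(BJ)/def2-SVP in the gas phase that comes to 92.8 kcal/mol. The third level yields a reaction energy in electronic energy between the minima at the two ends of the path at M06-2X/def2-TZVP//B3LYP-D3(BJ)/def2-SVP in the gas phase that comes to 86.7 kcal/mol. The fourth level yields a reaction energy in electronic energy between the minima at the two ends of the path at ωB97M-V/def2-TZVP//B3LYP-D3(BJ)/def2-SVP in the gas phase that comes to 87.2 kcal/mol.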